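Start with what sits around the reacting atoms in `C/[N+:1]([O-:5])=[CH:7]/c1ccccc1Cl.FC(F)[C:2]#[CH:9]>>C[N:1]1[O:5][C:2](C(F)F)=[CH:9][C@H:7]1c1ccccc1Cl`. On the left, N1 carries a methyl group and O5, with a formal positive charge on N1 and a formal negative charge on O5. C7 carries one hydrogen and an ortho-chlorophenyl group. In the other partner, C2 carries the difluoromethyl group and the terminal C9 carries a hydrogen.

As drawn, from left to right, this step is a 1,3-dipolar cycloaddition of a nitrone to an alkyne.

Two bonds form, C7-C9 and O5-C2, and C7-N1 drops to a single bond. The product keeps a double bond between C2 and C9. Its ring holds five atoms.

The forecaster reasoned that the difluoromethyl group would draw electron density from the alkyne and pull the barrier down. The ortho-chlorophenyl group should stabilise the nitrone mildly and get in the way at the carbon-carbon end, which should push the barrier up. For the overall energy, the forecaster reasoned that trading two pi bonds for two sigma bonds would release a great deal. The loss of the nitrone's charge separation should add to that. The weak nitrogen-oxygen bond and the new ring should keep the release from being extreme.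

Energies are given in electronic energy at ωB97M-V/def2-TZVP//B3LYP-D3(BJ)/def2-SVP in the gas phase and a barrier is counted from the separated molecules, unless something else is named.

The calculation arrives at a barrier of 10.3 kcal/mol in electronic energy above the separated molecules at ωB97M-V/def2-TZVP//B3LYP-D3(BJ)/def2-SVP in the gas phase. The blind forecast of 17.0 kcal/mol for the barrier in electronic energy above the separated molecules at ωB97M-V/def2-TZVP//B3LYP-D3(BJ)/def2-SVP in the gas phase turned out 6.7 kcal/mol too high.

Now for the other kinds of energy at the same saddle point. With zero-point energy in the count, the step shows a barrier of 11.0 kcal/mol in electronic energy with zero-point energy above the separated molecules at ωB97M-V/def2-TZVP//B3LYP-D3(BJ)/def2-SVP in the gas phase. Enthalpy brings a barrier of 10.7 kcal/mol in enthalpy above the separated molecules at ωB97M-V/def2-TZVP//B3LYP-D3(BJ)/def2-SVP in the gas phase. Free energy brings a barrier of 23.8 kcal/mol in free energy (harmonic, 1 atm) above the separated molecules at ωB97M-V/def2-TZVP//B3LYP-D3(BJ)/def2-SVP in the gas phase. The low-mode treatment brings a barrier of 24.9 kcal/mol in free energy (low modes after Grimme, 1 atm) above the separated molecules at ωB97M-V/def2-TZVP//B3LYP-D3(BJ)/def2-SVP in the gas phase.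

The standard state of a free energy for dissolved molecules is a fixed concentration of each species, the molar scale, in place of a fixed pressure. On that scale the harmonic treatment brings a barrier of 21.9 kcal/mol in free energy (harmonic, 1 M) above the separated molecules at ωB97M-V/def2-TZVP//B3LYP-D3(BJ)/def2-SVP in the gas phase. The low-mode treatment on the molar scale brings a barrier of 23.0 kcal/mol in free energy (low modes after Grimme, 1 M) above the separated molecules at ωB97M-V/def2-TZVP//B3LYP-D3(BJ)/def2-SVP in the gas phase.

Everything so far starts from the separated molecules. The two partners also form a complex at the reactant end of the path, and that minimum is a starting point of its own. From that complex, the calculation reaches a barrier of 17.9 kcal/mol in electronic energy above the complex of the two partners at ωB97M-V/def2-TZVP//B3LYP-D3(BJ)/def2-SVP in the gas phase. Free energy on the molar scale from the complex shows a barrier of 20.2 kcal/mol in free energy (harmonic, 1 M) above the complex of the two partners at ωB97M-V/def2-TZVP//B3LYP-D3(BJ)/def2-SVP in the gas phase.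

What remains is where the step leads. The smaller basis shows a reaction energy that comes to -37.8 kcal/mol in electronic energy between the minima at the two ends of the path at B3LYP-D3(BJ)/def2-SVP in the gas phase. The path ends on a reaction energy that comes to -44.1 kcal/mol in electronic energy between the minima at the two ends of the path at ωB97M-V/def2-TZVP//B3LYP-D3(BJ)/def2-SVP in the gas phase. The separate molecules show a reaction energy that comes to -51.7 kcal/mol in electronic energy between the separate, relaxed molecules of the two sides at ωB97M-V/def2-TZVP//B3LYP-D3(BJ)/def2-SVP in the gas phase. The blind forecast of -34.0 kcal/mol for the reaction energy in electronic energy between the separate, relaxed molecules of the two sides at ωB97M-V/def2-TZVP//B3LYP-D3(BJ)/def2-SVP in the gas phase turned out 17.7 kcal/mol too high.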